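How high is the barrier of the step `C1C[N+:1]([O-:3])=[CH:9]C1.C[C:6](C)=[CH:4]CC#N>>C[C:6]1(C)[O:3][N:1]2CCC[C@@H:9]2[C@@H:4]1CC#N`, and what does its value depend on? In the five-membered ring of the first reactant, C9 carries one hydrogen and is double-bonded to N1, which bears O3; N1 has the positive formal charge and O3 the negative one. In the second reactant, C6 carries two methyl groups, while C4 carries one hydrogen and the cyanomethyl group, which places the cyano group one methylene away from C4. C9-C4 and O3-C6 form, and C9-N1 and C4-C6 each drop to a single bond. The product holds a new five-membered ring of O3, N1, C9, C4 and C6, fused to the original ring along N1 and C9.

The step drawn here, read from left to right, is a 1,3-dipolar cycloaddition of a nitrone to an alkene.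

The forecaster reasoned that the alkene was not activated and that the cyano group would exert only a mild inductive pull. The forecaster expected the two methyl groups on C6 to make the step slower than with a monosubstituted alkene. A barrier somewhat above that of a simple terminal alkene should then be the outcome. The forecaster reasoned that trading a carbon-carbon pi bond and a carbon-nitrogen pi bond for two new sigma bonds would release energy. It thought that the fused bicyclic product and its quaternary carbon would cost some of that back, and that the lost alkene substitution would cost a little.

For the numbers, here the level is ωB97M-V/def2-TZVP//B3LYP-D3(BJ)/def2-SVP in the gas phase, energies are told in electronic energy and a barrier is measured from the separated molecules, save where something else is named. The calculation finds a barrier of 12.4 kcal/mol in electronic energy above the separated molecules at ωB97M-V/def2-TZVP//B3LYP-D3(BJ)/def2-SVP in the gas phase. On the height of this climb, the blind forecast of 17.0 kcal/mol for the barrier in electronic energy above the separated molecules at ωB97M-V/def2-TZVP//B3LYP-D3(BJ)/def2-SVP in the gas phase lies 4.6 kcal/mol over the calculated value.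

The saddle point stays one and the same structure while the kind of energy changes. Zero-point energy is the vibrational energy that a molecule keeps even in its lowest vibrational state. With this term included, the step has a barrier of 13.9 kcal/mol in electronic energy with zero-point energy above the separated molecules at ωB97M-V/def2-TZVP//B3LYP-D3(BJ)/def2-SVP in the gas phase. Enthalpy gives a barrier of 13.1 kcal/mol in enthalpy above the separated molecules at ωB97M-V/def2-TZVP//B3LYP-D3(BJ)/def2-SVP in the gas phase. Free energy gives a barrier of 28.2 kcal/mol in free energy (harmonic, 1 atm) above the separated molecules at ωB97M-V/def2-TZVP//B3LYP-D3(BJ)/def2-SVP in the gas phase. The treatment of low modes brings a barrier of 28.2 kcal/mol in free energy (low modes after Grimme, 1 atm) above the separated molecules at ωB97M-V/def2-TZVP//B3LYP-D3(BJ)/def2-SVP in the gas phase. The change of standard state then brings a barrier of 26.3 kcal/mol in free energy (low modes after Grimme, 1 M) above the separated molecules at ωB97M-V/def2-TZVP//B3LYP-D3(BJ)/def2-SVP in the gas phase.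

So far the count has begun at the separated molecules. A second starting point gives the step a barrier of 22.1 kcal/mol in electronic energy above the complex of the two partners at ωB97M-V/def2-TZVP//B3LYP-D3(BJ)/def2-SVP in the gas phase. The same zero serves for a barrier of 26.0 kcal/mol in free energy (harmonic, 1 atm) above the complex of the two partners at ωB97M-V/def2-TZVP//B3LYP-D3(BJ)/def2-SVP in the gas phase.

The path ends with a reaction energy that comes to -25.2 kcal/mol in electronic energy between the minima at the two ends of the path at ωB97M-V/def2-TZVP//B3LYP-D3(BJ)/def2-SVP in the gas phase. The geometry method reports a reaction energy that comes to -16.6 kcal/mol in electronic energy between the minima at the two ends of the path at B3LYP-D3(BJ)/def2-SVP in the gas phase. The step also has a reaction energy that comes to -34.8 kcal/mol in electronic energy between the separate, relaxed molecules of the two sides at ωB97M-V/def2-TZVP//B3LYP-D3(BJ)/def2-SVP in the gas phase. The blind forecast of -27.0 kcal/mol for the reaction energy in electronic energy between the separate, relaxed molecules of the two sides at ωB97M-V/def2-TZVP//B3LYP-D3(BJ)/def2-SVP in the gas phase lies 7.8 kcal/mol over the calculated value.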